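Notes to self on the sulfenate step: `CC[S:7][O:4][CH2:1][C:6]#[C:5]c1ccc(OC)cc1>>CC[S@:7](=[O:4])[C:5](c1ccc(OC)cc1)=[C:6]=[CH2:1]`.

To the forecaster this looked like one shift across a ring of S7, O4, C1, C6 and C5. The forecaster pictured S7 as the nucleophilic end and C5 as its electrophilic partner. As drawn, from left to right, this step is a [2,3]-sigmatropic rearrangement of a propargylic sulfenate to an allenyl sulfoxide.

Reading the drawing: S7 carries the ethyl group and is bonded to O4, O4 to C1, and C1 to the alkyne carbon C6. The other alkyne carbon, C5, carries the methoxyphenyl ring. On the product side S7 is bonded to C5 and still to O4, now drawn as a double bond, while C1 is the terminal methylene of the allene. The drawn changes are C5-S7, a new bond, and C1-O4, which breaks.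

The forecaster reasoned that a weak sulfur-oxygen single bond would give way to the much stronger sulfur-oxygen bond of a sulfoxide. It reasoned that the new carbon-sulfur bond would also gain from conjugation with the ring on C5. The forecaster concluded that the step would be strongly downhill. A step with that driving force should have an early transition state that resembles the reactant. The forecaster expected C1-O4 to be only moderately stretched at that point. It expected C5-S7 to be still long, well beyond the final carbon-sulfur length. For the barrier, the forecaster argued that the methoxyphenyl group would spread the partial negative character building up at C5 and C6. The forecaster assumed that the ethyl group on S7 would help slightly. Bending the linear alkyne toward the allene was thought to be the main cost. The forecaster concluded that the two groups would keep the barrier lower than in an unsubstituted case.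

Start with the saddle point. The calculation finds a single imaginary frequency of 284i cm-1, and the path runs in one stage.

Take the forming contact next. The path ends with C5-S7 measuring 1.86 Å at the product end of the path. The saddle point shows C5-S7 measuring 2.35 Å at the transition state. The forecast of 2.35 Å for C5-S7 was exactly right, which counts as a hit.

Now the breaking bond. The path starts from C1-O4 measuring 1.43 Å at the reactant end of the path. The optimised saddle point has C1-O4 measuring 1.91 Å at the transition state. The forecast of 1.95 Å for C1-O4 was 0.04 Å too long, which counts as a hit.

The motion along the imaginary mode deserves a line of its own: of the stretching of the two forming and breaking bonds in the imaginary mode, C1-O4 makes up 72%.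

Next comes the question of how far the bonds have come, and a note on terms: by bond order is meant the Wiberg bond order in the IAO basis, by charge the IAO charge, at B3LYP-D3(BJ)/def2-SVP. The saddle point has a bond order of 0.36 for C5-S7 at the transition state and a bond order of 0.47 for C1-O4. The same structure also has a bond order of 1.43 for C6-C1, a bond order of 1.13 for O4-S7 and a bond order of 2.26 for C5-C6.

Charges on two atoms of the ring are worth keeping. O4 starts with -0.50 e on O4 at the reactant end of the path and then carries -0.65 e on O4 at the transition state. C1 starts with -0.05 e on C1 at the reactant end of the path and then carries -0.14 e on C1 at the transition state.

Back to the two drawn bonds. C5-S7 has covered 46% of the way to its product bond order, and C1-O4 has covered 51% of the way to its product bond order. C1-O4 and C5-S7 are about equally far along at the transition state, and the two forming and breaking bonds have made 49% of their change in bond order on average at the transition state. The blind forecast that the transition state would be early does not hold: the transition state is central.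

Energies come last. What follows is free energy (harmonic, 1 M) at ωB97M-V/def2-TZVP on geometries from B3LYP-D3(BJ)/def2-SVP in the gas phase, with each barrier counted from the minimum at the reactant end of the path, wherever nothing else is named. Across the whole step the calculation has a reaction energy that comes to -1.1 kcal/mol in free energy (harmonic, 1 M) between the minima at the two ends of the path at ωB97M-V/def2-TZVP//B3LYP-D3(BJ)/def2-SVP in the gas phase. At this level, and between these minima, the step is closer to thermoneutral than the strongly downhill one that the forecaster expected.

Two checks on the medium belong here. At B3LYP-D3(BJ)/def2-SVP, in electronic energy, the SMD (solvation model based on density) continuum model of acetonitrile in place of the gas phase moves the barrier, counted from the reactant at its lowest located minimum, by 0.5 kcal/mol: the two values count as about the same. At B3LYP-D3(BJ)/def2-SVP, in electronic energy, the SMD (solvation model based on density) continuum model of toluene in place of the gas phase moves the barrier, counted from the reactant at its lowest located minimum, by 0.8 kcal/mol: the two values count as about the same.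

For the height of the barrier itself, one set of structures, the saddle point and the minima on both sides as optimised at B3LYP-D3(BJ)/def2-SVP, gives a barrier in free energy (harmonic, 1 M) above the minimum at the reactant end of the path in the gas phase of 22.7 kcal/mol at B3LYP-D3(BJ)/def2-SVP, 25.5 kcal/mol at B3LYP/6-31G(d), 26.3 kcal/mol at M06-2X/def2-TZVP, 27.1 kcal/mol at ωB97X-D/6-311+G(d,p) and 24.4 kcal/mol at ωB97M-V/def2-TZVP. The blind forecast of 16.0 kcal/mol for the barrier in free energy (harmonic, 1 M) above the minimum at the reactant end of the path at ωB97M-V/def2-TZVP//B3LYP-D3(BJ)/def2-SVP in the gas phase was 8.4 kcal/mol too low.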